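`CC(=O)O[C:4]1=[CH:5][CH2:8]O[CH2:6]1`

The ester oxygen of an acetoxy group sits on C4 in `CC(=O)O[C:4]1=[CH:5][CH2:8]O[CH2:6]1>>CC(=O)O[c:4]1[cH:5][cH:8]o[cH:6]1.[H][H]`. C4 carries no hydrogen and forms one end of the single carbon-carbon double bond of the reactant, while C5, at the other end, carries one hydrogen. The ring has five members: C4, C5, C8, the ring oxygen and C6. C6 and C8 are methylene carbons, each bonded to the ring oxygen, which stands between them. C6 is also bonded to C4, and C8 to C5. The carbonyl carbon and the methyl group of the acetoxy group lie outside the ring, linked to it through the ester oxygen.

One hydrogen on each methylene carbon takes part in the reaction: H6 on C6 and H8 on C8. The C6-H6 bond breaks, H8-C8 breaks, and the new bond H8-H6 forms, releasing dihydrogen. Each of these two carbons keeps one hydrogen. Two bonds therefore break and one forms. The product ring, written with alternating single and double bonds, needs a new arrangement of its carbon framework: C8-C5 rises to a double bond, C4-C6 rises to a double bond, and C5-C4 drops to a single bond. This gives a furan ring that still carries the acetoxy group on C4. The ring oxygen keeps its two bonds, and no bond of the acetoxy group changes. All of this belongs to one reaction step with one saddle point.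

Energies are electronic, at B3LYP-D3(BJ)/def2-SVP; the barrier is counted from the minimum at the reactant end of the path; each number in a solvent rests on single points at the gas-phase geometries and is set against the gas phase; 0.5 kcal/mol or less counts as about the same. The calculation finds a barrier of 51.9 kcal/mol in the gas phase for this step. For acetonitrile, the conductor-like model raises the barrier by 0.5 kcal/mol; SMD raises it by 0.6 kcal/mol: the first counts as about the same as in the gas phase. For toluene, the conductor-like model raises the barrier by 0.3 kcal/mol; SMD raises it by 0.5 kcal/mol: both count as about the same as in the gas phase. Between the two solvents in the conductor-like model the barrier differs by 0.2 kcal/mol, which counts as about the same. By charge is meant the IAO charge. The named atoms are the ring atoms C6, C4, C5 and C8 and the hydrogens H6 and H8, and at them C6-H6 and H8-C8 break, H8-H6 forms, C8-C5 and C4-C6 rise to double bonds, and C5-C4 drops to a single bond. At the transition state the named atoms bear 0.30 e less charge, signs aside, than at the reactant end of the path. In every 100 steps computed alike whose named atoms bear over 0.10 e less charge, signs aside, at the transition state, acetonitrile in the conductor-like model lowers the barrier in 31, raises it in 33 and leaves it about the same in 36: this step belongs to the 36 with about the same barrier; in SMD acetonitrile raises this step's barrier.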